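`[CH2:9]=[CH:4][CH:3]=[O:8].C1CO[CH:1]=[CH:5]C1`

The bonds of this step change within a ring of six reacting atoms at the saddle point: C9, C4, C3, O8, C5 and C1. The reaction as drawn is `[CH2:9]=[CH:4][CH:3]=[O:8].C1CO[CH:1]=[CH:5]C1>>C1CO[C@H:1]2[CH2:9][CH:4]=[CH:3][O:8][C@H:5]2C1`. As drawn, from left to right, this step is a hetero-Diels-Alder reaction of a heterodiene with an alkene. The heterodiene is propenal, `[CH2:9]=[CH:4][CH:3]=[O:8]`: C9 is a terminal methylene carbon doubly bonded to C4, and C3 is the aldehyde carbon, doubly bonded to O8 and bearing one hydrogen. The alkene is dihydropyran, `C1CO[CH:1]=[CH:5]C1`, a six-membered ring with one oxygen atom and the double bond C1-C5. C1 bears the ring oxygen and one hydrogen; C5 bears a ring methylene group and one hydrogen. Two bonds form: C9-C1 and O8-C5. C9-C4, C3-O8 and C1-C5 each drop to a single bond, and C4-C3 rises to a double bond. The saddle point is endo: the rest of the ring that holds C1 and C5 points towards C4 and C3, the two inner carbons of the heterodiene. The product, `[CH:4]1=[CH:3][O:8][C@H:5]2CCCO[C@H:1]2[CH2:9]1`, holds a new six-membered ring with one oxygen atom, fused to the old ring along C1-C5; C1 now bears both C9 and the ring oxygen, C5 both O8 and the methylene group. One level throughout, B3LYP-D3(BJ)/def2-SVP, gas phase, geometries and harmonic frequencies included; in this class two molecules meet at the saddle point; each barrier is taken from the separated molecules. No vibration is ever at rest; what all of them keep at absolute zero is the zero-point energy, and its change enters the barrier. With zero-point energy the barrier of this step reads 24.6 kcal/mol, in electronic energy 23.0 kcal/mol: they differ by the correction, +1.6 kcal/mol. In the 153 steps counted for this class the median correction is +1.7 kcal/mol, four in five from +1.4 kcal/mol to +2.0 kcal/mol; this step's correction lies inside that range. To estimate a further step of this class, add 1.7 kcal/mol to its electronic barrier and expect to be within 0.3 kcal/mol, as for at least four in five counted steps. Checked on this step itself: 24.7 kcal/mol from the rule, 24.6 kcal/mol from the calculation, a distance of 0.1 kcal/mol, inside the margin. With the geometries unchanged, a better level, ωB97M-V/def2-TZVP, gives this step an electronic barrier of 30.3 kcal/mol.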